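The forecaster could see the structures, the bonds that change, the level and the medium; it could see no number from the calculation. The step as drawn is `N#C[C@@H:4]1[C:2](=O)[CH:8]=[C:3]1Br>>N#C/[CH:4]=[C:3](/Br)[CH:8]=[C:2]=O`. The step drawn here, read from left to right, is an electrocyclic ring opening of a cyclobutenone to a vinylketene.

What do the structures show? `N#C[C@@H:4]1[C:2](=O)[CH:8]=[C:3]1Br` holds a four-membered ring. Its members, in order around the ring, are C2, C8, C3 and C4. C2 bears the carbonyl oxygen, C3 the bromine and C4 the cyano group and a hydrogen. C8 and C3 share the ring double bond. C2-C4 breaks. C8-C3 drops to a single bond. C2-C8 rises to a double bond and C3-C4 rises to a double bond. In `N#C/[CH:4]=[C:3](/Br)[CH:8]=[C:2]=O` the ketene carbon is C2, joined to its oxygen and to C8.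

How high should the barrier be? The forecaster reasoned that C4 would become trigonal as its bond to C2 broke. It expected the developing double bond to C3 to come into conjugation with the cyano group. That should stabilise the transition state. The barrier should then come out under that of the bare parent ring.

What should the transition state look like? The forecaster reasoned that opening the four-membered ring would release energy. It expected the ketene, a rather high-energy group, to offset part of that gain. The step should then be close to balance, or give off a moderate amount of energy. From this the forecaster expected a central transition state, with the breaking bond clearly stretched.

How high is the climb? The level is ωB97X-D/def2-SVP//B3LYP-D3(BJ)/def2-SVP in the gas phase and the energies are given in electronic energy, unless something else is named; a barrier is counted from the minimum at the reactant end of the path. This step has a barrier in electronic energy above the minimum at the reactant end of the path at ωB97X-D/def2-SVP//B3LYP-D3(BJ)/def2-SVP in the gas phase that comes to 25.1 kcal/mol. The blind forecast of 25.0 kcal/mol for the barrier in electronic energy above the minimum at the reactant end of the path at ωB97X-D/def2-SVP//B3LYP-D3(BJ)/def2-SVP in the gas phase came out 0.1 kcal/mol too low, which counts as a hit.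

And the product against the reactant? Between the two ends the calculation has a -4.0 kcal/mol reaction energy in electronic energy between the minima at the two ends of the path at ωB97X-D/def2-SVP//B3LYP-D3(BJ)/def2-SVP in the gas phase.

How far does the breaking bond stretch? The optimised structures have C2-C4 at 1.60 Å at the reactant end of the path and C2-C4 at 2.16 Å at the transition state. The forecast of 2.12 Å for C2-C4 came out 0.04 Å too short, which counts as a hit.

What do the two carbons of that bond carry? The bond orders are of Wiberg's kind, in the IAO basis and the charges are IAO charges, at B3LYP-D3(BJ)/def2-SVP. The reactant end of the path has C2 with a charge of 0.39 e at the reactant end of the path and C4 with a charge of -0.20 e. The transition state has C2 with a charge of 0.44 e at the transition state and C4 with a charge of -0.28 e.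

Where on the path does the transition state stand? The breaking bond there carries a bond order of 0.36 for C2-C4. The three other bonds show a bond order of 1.26 for C2-C8, a bond order of 1.21 for C3-C4 and a bond order of 1.49 for C8-C3. C2-C4 stands at 61% of its change in bond order. The blind forecast that the transition state would be central does not hold: this is a late transition state.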